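The forecaster thought at once of a four-centre addition, and it reasoned that such an arrangement should cost a great deal of energy. I keep that in mind and look at the structures myself.

The reactants are `C/[CH:3]=[C:7](/C)N` and `[H]/N=[N:9]\[NH2:6]`. The product is `[H]/N=[N:9]\[C@@:7](C)(N)[C@@H:3](C)[NH2:6]`. I read off the changes. C7-N9 forms. C3-N6 forms. N6-N9 breaks. C7-C3 drops to a single bond. The reacting atoms are C3, C7, N9 and N6, and at the transition state they make a ring of four.

Now the rest of the forecast. The forecaster reasoned that C3 would act as the nucleophilic carbon of the alkene and that C7 could carry positive charge next to its amino group. It pictured C3 attacking N6 and pushing the diazenyl fragment off as a leaving group. The forecaster argued that this matched polarity should bring the barrier down somewhat from that of an unpolarised alkene. It reasoned that breaking the nitrogen-nitrogen bond inside a four-membered arrangement would remain costly. For the geometry it expected N6-N9 to be substantially stretched and C3-N6 to be partly formed. The forecaster judged that a markedly elongated breaking bond should point to a central transition state, and that forming bonds well above their final length should point the same way.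

The RGD1 data set reports no path followed from this saddle point at a DFT level; it assigned the saddle point to this reaction with a trained classifier. The saddle point and the energies are the set's: electronic energies at B3LYP-D3/TZVP in the gas phase, each side as the set optimised it, each molecule on its own. Ours, at B3LYP-D3(BJ)/def2-SVP on the set's geometries, are the bond orders (Wiberg, IAO basis) and the IAO charges.

I go to the geometry. I ask about the attack at N6, and the optimised saddle point has C3-N6 at 1.80 Å at the transition state. On that distance, the forecast of 2.00 Å for C3-N6 came out 0.20 Å too long. Next the bond that breaks. The same structure shows N6-N9 at 1.54 Å. The forecast of 1.90 Å for N6-N9 came out 0.36 Å too long. The remaining new bond closes the ring, and I find C7-N9 at 2.02 Å.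

Lengths are one measure. I want bond orders too. For the breaking bond the analysis gives an N6-N9 bond order of 0.90, and for the former double bond a C7-C3 bond order of 1.16. On how much each has changed: C3-N6 stands at 56% of its change in bond order, and C7-N9 stands at 45% of its change in bond order. For the breaking bond, N6-N9 stands at 27% of its change in bond order. I note that at the transition state, C3-N6 is further along than N6-N9. One figure for all three: on average the three forming and breaking bonds stand at 43% of their change in bond order at the transition state. As to where the saddle point sits between the two sides, the blind forecast that the transition state would be central holds: this is a central transition state.

Now the energies. The two sides differ by a reaction energy that comes to -25.3 kcal/mol. The way back faces a reverse barrier of 85.5 kcal/mol above the product. The forward climb comes out as a 60.2 kcal/mol barrier above the separate reactants. For this height, the blind forecast of 55.0 kcal/mol for the barrier came out 5.2 kcal/mol too low.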